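`[F:4][C:2][F:3].CC(C)(C)[C:5]#[C:6]c1ccccc1>>CC(C)(C)[C:5]1=[C:6](c2ccccc2)[C:2]1([F:4])[F:3]`

`[F:4][C:2][F:3].O=[N+]([O-])c1cccc([C:5]#[C:6]c2ccccc2)c1>>O=[N+]([O-])c1cccc([C:5]2=[C:6](c3ccccc3)[C:2]2([F:4])[F:3])c1`

Taken from left to right as drawn, the one reaction is an addition of a singlet carbene to an alkyne (a cyclopropene forms) and so is the other.

A single change separates the two reactions: the tert-butyl member carries a tert-butyl group on C5 where the 3-nitrophenyl member carries a 3-nitrophenyl group. The left-hand side of each reaction holds two separate molecules. One is the same in both members: a carbene whose carbon, C2, bears the two fluorine atoms F3 and F4. The other is an alkyne with a triple bond between C5 and C6, a phenyl ring on C6 and the varied group on C5. The right-hand side of each reaction holds one molecule, with a three-membered ring of C2, C5 and C6. Two bonds form, C2-C5 and C2-C6, both at the carbene carbon. C5-C6 drops from a triple to a double bond, and this double bond lies within the ring. No atom leaves either reaction, so the right-hand side contains every atom of the left-hand side. The varied group stands directly on C5, an atom whose bonds change: on an alkyne carbon on the left-hand side, on a ring carbon on the right-hand side. In the tert-butyl member, the central carbon of the group, which carries three methyl groups, is the atom bonded to C5. In the 3-nitrophenyl member, a ring carbon of the group is bonded to C5, and the nitro group stands further off, in the meta position of that ring.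

Structures are not part of the comparison: reactants and products are the gas-phase ones in both media; which member has the lower, that is the more negative, reaction energy is said only for differences above 1.0 kcal/mol; only the medium changes; the reaction energies stay electronic and at B3LYP-D3(BJ)/def2-SVP; right-hand side less left-hand side, taken between the separate, relaxed molecules of the two sides: that is either member's reaction energy.

For the reaction energy in the gas phase the calculation returns -59.0 kcal/mol for the tert-butyl member and -57.5 kcal/mol for the 3-nitrophenyl member; the two differ by 1.5 kcal/mol, with the tert-butyl member the lower.

In a conductor-like polarizable continuum model of toluene the tert-butyl member shows a reaction energy of -59.1 kcal/mol, the 3-nitrophenyl member one of -57.8 kcal/mol; the difference comes to 1.3 kcal/mol, and the lower value belongs to the tert-butyl member.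

The difference, the 3-nitrophenyl member's reaction energy less the tert-butyl member's, is what a formal exchange would cost or give: the 3-nitrophenyl member's reaction forwards together with the tert-butyl member's backwards.

The tert-butyl member's reaction energy shifts by -0.1 kcal/mol between the gas phase and the conductor-like model of toluene; the 3-nitrophenyl member's shifts by -0.3 kcal/mol; the difference was +1.5 kcal/mol and becomes +1.3 kcal/mol: a change of 0.2 kcal/mol.

Within the class (177 counted pairs from 135 reactions), a reaction energy shifts by 0.3 kcal/mol in the median, a difference by 0.2 kcal/mol (sizes only); eight in ten differences change by 0.4 kcal/mol at most; for the 79 pairs that can be ranked in the gas phase, the ranking in the conductor-like model of toluene is the same in 72, reversed in none and too close to call in 7; that count includes this pair.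

Given a further pair from this class, the difference in the gas phase is kept as the estimate in the conductor-like model of toluene, with 0.4 kcal/mol either way covering eight cases out of ten; in 72 of the 79 ranked pairs the lower member stays the same; one reaction energy alone shifts by 0.3 kcal/mol in the median, more than the 0.2 kcal/mol of a difference but short of double; agreement between the two settings is counted; the accuracy of the continuum model is a separate matter.

This pair's own difference changes by 0.2 kcal/mol between the two settings, within the rule's 0.4 kcal/mol; the ranking is the same both times: the tert-butyl member lies lower in the gas phase and in the conductor-like model of toluene.

How often such an estimate holds was counted on some computed cases of the class; for further cases it may hold less often.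

B3LYP-D3(BJ)/def2-SVP puts the gas-phase reaction energies too low: on the same geometries ωB97M-V/def2-TZVP gives -52.7 kcal/mol for the tert-butyl member and -51.7 kcal/mol for the 3-nitrophenyl member.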